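`COC(=O)[C@:8]12[C@@H](C(F)(F)F)[C@H](C)[C@H:5]([CH:6]=[CH:3]1)[O:2][C:7]2=O`

C8-C7 and C5-O2 are the two bonds that have to break in `COC(=O)[C@:8]12[C@@H](C(F)(F)F)[C@H](C)[C@H:5]([CH:6]=[CH:3]1)[O:2][C:7]2=O>>COC(=O)[C:8]1=[CH:3][CH:6]=[CH:5][C@@H](C)[C@@H]1C(F)(F)F.O=[C:7]=[O:2]`, and no pair of atoms that starts apart ends up bonded. The reactant `COC(=O)[C@:8]12[CH:3]=[CH:6][C@H:5]([O:2][C:7]1=O)[C@@H](C)[C@@H]2C(F)(F)F` is a bicyclic lactone with C8 and C5 as its bridgehead atoms. Three bridges of two atoms each join them: C3 and C6, which carry the carbon-carbon double bond; C7 and O2, the lactone unit, with C7 bearing a carbonyl oxygen; and two saturated carbons. Any two of these bridges close a six-membered ring with the bridgeheads. The products are `COC(=O)[C:8]1=[CH:3][CH:6]=[CH:5][C@@H](C)[C@@H]1C(F)(F)F`, a cyclohexadiene with a methyl ester group, and `O=[C:7]=[O:2]`, carbon dioxide. The step drawn here, read from left to right, is a retro-Diels-Alder loss of carbon dioxide from the bicyclic adduct of a 2-pyrone and an alkene. C8 is a quaternary carbon: it bears the methyl ester group and is bonded to the lactone carbonyl carbon C7, to the alkene carbon C3 and to the saturated carbon that carries the trifluoromethyl group. C5 bears one hydrogen and is bonded to O2, to the alkene carbon C6 and to the saturated carbon that carries the methyl group. Each breaking bond starts at a bridgehead, and C7 and O2, the atoms at their other ends, are bonded to each other. C8-C7 is lost and C5-O2 is lost in the same step. O2-C7 rises to a double bond, and the unit of C7, O2 and the carbonyl oxygen leaves as carbon dioxide. In the carbocycle that remains, C8-C3 rises to a double bond, C6-C5 rises to a double bond, and C3-C6 drops to a single bond. The ester group ends up on C8, at one end of the new diene. The trifluoromethyl group stands on the ring carbon next to C8 and the methyl group on the ring carbon next to C5, and both of these carbons stay saturated. The transition state is s-cis: the non-reacting carbonyl group on C8 has its oxygen on the same side of its bond to C8 as the forming double bond C8-C3. Energies are electronic, at B3LYP-D3(BJ)/def2-SVP in the gas phase, counted from the minimum at the reactant end of the path; how far a bond has come means the share made of its change in Wiberg bond order between the path's two ends. The step has a barrier of 31.7 kcal/mol and a reaction energy of -11.1 kcal/mol. The saddle point has C8-C7 at 1.90 Å (bond order 0.51) and C5-O2 at 2.09 Å (bond order 0.30). At the saddle point the two breaking bonds have come 56% of their way on the mean; its class, 246 steps computed alike, has a median of 54%, with eight of ten from 53% to 55%: this step lies at the upper edge of that span, within a point of its end. Cut in two at their median reaction energy, -9.5 kcal/mol, these steps stand so: the more downhill half has its saddle points at a median of 54%, the other half at 54%: within a point of each other: in this class the two halves do not part; this step is of the more downhill half. The 167 classes computed alike, cut in three by their median reaction energies: in the most downhill third (-107.9 kcal/mol to -35.0 kcal/mol) the classes' saddle points lie at a median of 26%, in the middle third at 39%, in the third at the uphill end (-7.8 kcal/mol to +38.4 kcal/mol) at 51%; this step's class, at -9.5 kcal/mol, is of the middle third; for related steps textbooks know this direction, the more downhill the earlier the saddle point, as the Hammond postulate. Of every 100 steps of this step's class 0 have the bond in C8-C7's place further along at the saddle point, 100 the one in C5-O2's place, and in 0 the two are level or no call can be made; in this step C5-O2 is the further along. A next step of this step's class has one point to allow for around the class's median: eight of ten or more of its steps keep within that.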